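A: Look at what stands on the reacting atoms in `CCC[C@@H]1C[C@@H:2]2[CH:9]=[CH:5][C@H:4]1[N:6]=[N:8]2>>CCC[C@@H]1C[CH:2]=[CH:9][CH:5]=[CH:4]1.[N:8]#[N:6]`. C4 carries N6, the alkene carbon C5 and a ring carbon with a propyl group on it. C2 carries N8, the alkene carbon C9 and a ring methylene.

B: So the propyl-bearing carbon is a neighbour of C4, and the methylene a neighbour of C2. Which bonds have to change?

A: C2-N8 breaks and N6-C4 breaks, and N6 and N8 leave as dinitrogen. C2-C9 rises to a double bond, C4-C5 rises to a double bond, N6-N8 rises to a triple bond, and C5-C9 drops to a single bond. The carbon ring of the product has six atoms, with its double bonds at C2-C9 and C4-C5.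

A: As drawn, from left to right, this step is a retro-Diels-Alder loss of dinitrogen from the bicyclic adduct of an azine and an alkene.

B: Where does the geometry come from?

A: The saddle point and the minima on both sides were optimised at B3LYP-D3(BJ)/def2-SVP, in the gas phase. Every other level here is a single point on those geometries.

B: Then the questions are these. How high is the barrier at the level of the geometry, what is the reaction energy, and what does each further level give for both?

A: Energies are given in electronic energy at B3LYP-D3(BJ)/def2-SVP in the gas phase, unless something else is named, and a barrier is counted from the reactant at its lowest located minimum. The calculation gives a 6.8 kcal/mol barrier in electronic energy above the reactant at its lowest located minimum at B3LYP-D3(BJ)/def2-SVP in the gas phase. The step comes with a reaction energy of -33.9 kcal/mol in electronic energy between the separate, relaxed molecules of the two sides at B3LYP-D3(BJ)/def2-SVP in the gas phase.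

B: And B3LYP-D3(BJ)/def2-TZVP?

A: That single point yields a 5.5 kcal/mol barrier in electronic energy above the reactant at its lowest located minimum at B3LYP-D3(BJ)/def2-TZVP//B3LYP-D3(BJ)/def2-SVP in the gas phase. Beside it stands a reaction energy of -39.6 kcal/mol in electronic energy between the separate, relaxed molecules of the two sides at B3LYP-D3(BJ)/def2-TZVP//B3LYP-D3(BJ)/def2-SVP in the gas phase. With B3LYP-D3(BJ)/def2-SVP as the reference, B3LYP-D3(BJ)/def2-TZVP//B3LYP-D3(BJ)/def2-SVP gives a barrier, counted from the reactant at its lowest located minimum, that is 1.3 kcal/mol lower, in electronic energy in the gas phase.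

B: Now another set of names, starting from M06-2X/6-31G(d).

A: Here we have a 9.7 kcal/mol barrier in electronic energy above the reactant at its lowest located minimum at M06-2X/6-31G(d)//B3LYP-D3(BJ)/def2-SVP in the gas phase. The step comes out with a reaction energy of -32.4 kcal/mol in electronic energy between the separate, relaxed molecules of the two sides at M06-2X/6-31G(d)//B3LYP-D3(BJ)/def2-SVP in the gas phase. With B3LYP-D3(BJ)/def2-SVP as the reference, M06-2X/6-31G(d)//B3LYP-D3(BJ)/def2-SVP gives a barrier, counted from the reactant at its lowest located minimum, that is 2.9 kcal/mol higher, in electronic energy in the gas phase.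

B: What about M06-2X/6-311+G(d,p)?

A: This single point has a 9.3 kcal/mol barrier in electronic energy above the reactant at its lowest located minimum at M06-2X/6-311+G(d,p)//B3LYP-D3(BJ)/def2-SVP in the gas phase. For the overall step it has a reaction energy of -37.0 kcal/mol in electronic energy between the separate, relaxed molecules of the two sides at M06-2X/6-311+G(d,p)//B3LYP-D3(BJ)/def2-SVP in the gas phase. With B3LYP-D3(BJ)/def2-SVP as the reference, M06-2X/6-311+G(d,p)//B3LYP-D3(BJ)/def2-SVP gives a barrier, counted from the reactant at its lowest located minimum, that is 2.5 kcal/mol higher, in electronic energy in the gas phase.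

B: And M06-2X/def2-TZVP?

A: The computed climb is a 9.1 kcal/mol barrier in electronic energy above the reactant at its lowest located minimum at M06-2X/def2-TZVP//B3LYP-D3(BJ)/def2-SVP in the gas phase. Across the whole step stands a reaction energy of -38.7 kcal/mol in electronic energy between the separate, relaxed molecules of the two sides at M06-2X/def2-TZVP//B3LYP-D3(BJ)/def2-SVP in the gas phase. With B3LYP-D3(BJ)/def2-SVP as the reference, M06-2X/def2-TZVP//B3LYP-D3(BJ)/def2-SVP gives a barrier, counted from the reactant at its lowest located minimum, that is 2.3 kcal/mol higher, in electronic energy in the gas phase.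

B: That leaves PBE0-D3(BJ)/def2-TZVP. What does it give?

A: It yields a 9.6 kcal/mol barrier in electronic energy above the reactant at its lowest located minimum at PBE0-D3(BJ)/def2-TZVP//B3LYP-D3(BJ)/def2-SVP in the gas phase. The two sides are separated by a reaction energy of -29.4 kcal/mol in electronic energy between the separate, relaxed molecules of the two sides at PBE0-D3(BJ)/def2-TZVP//B3LYP-D3(BJ)/def2-SVP in the gas phase. With B3LYP-D3(BJ)/def2-SVP as the reference, PBE0-D3(BJ)/def2-TZVP//B3LYP-D3(BJ)/def2-SVP gives a barrier, counted from the reactant at its lowest located minimum, that is 2.8 kcal/mol higher, in electronic energy in the gas phase.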